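Look at what sits on and next to the reacting atoms in `COC(OC)/[CH:1]=[CH:2]/[CH2:7][B:8](C)C>>COC(OC)[C@@H:1]([CH:2]=[CH2:7])[B:8](C)C`. As drawn, from left to right, this step is a 1,3-borotropic shift of an allylboron compound.

Start at the left end of the reactant, `COC(/[CH:1]=[CH:2]/[CH2:7][B:8](C)C)OC`. What does C1 carry? It has one hydrogen and a neighbouring carbon that bears two methoxy groups and a hydrogen of its own, and a double bond joins it to C2. C2 carries one hydrogen, and the double bond is drawn trans, with the methoxy-bearing carbon on one side and C7 on the other. What stands at the other end of the chain? C7 is a methylene carbon, and it holds B8. B8 carries two methyl groups besides C7. You see no formal charge on any atom. Is there a ring anywhere? No: the reactant is an open chain, and so is the product.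

Which bonds change? Name them by their atoms. B8-C1 forms. B8-C7 breaks. C7-C2 rises to a double bond. C2-C1 drops to a single bond. The methoxy groups and the methyl groups on boron take no part in these changes. C7 keeps its two hydrogens, and C1 and C2 keep one each, so no hydrogen changes place.

And what is new in the product, `[CH2:7]=[CH:2][C@@H:1]([B:8](C)C)C(OC)OC`? C1 is now a stereocentre, drawn with one configuration, and it bears a hydrogen, the methoxy-bearing carbon, B8 and a vinyl group made up of C2 and C7, with C7 as its terminal methylene.

Gas phase, electronic energies, barriers from the reactant at its lowest located minimum; the geometries come from B3LYP-D3(BJ)/def2-SVP. This step's barrier reads 13.5 kcal/mol at B3LYP-D3(BJ)/def2-SVP and 11.2 kcal/mol at ωB97M-V/def2-TZVP, a move by -2.3 kcal/mol. For that change the class's median is -1.5 kcal/mol over 47 steps computed alike; eight of ten lie between -2.9 kcal/mol and -0.9 kcal/mol; this step lies inside that span. The barrier at B3LYP-D3(BJ)/def2-SVP with the class's median added came within 1.4 kcal/mol of the barrier at ωB97M-V/def2-TZVP in eight of ten or more of these steps: allow for as much on a next step of the class. Held against this step: the sum, 12.0 kcal/mol, lies 0.8 kcal/mol from the barrier at ωB97M-V/def2-TZVP, 11.2 kcal/mol: inside the allowance.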